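Two bonds have to be made in `CC[N+:6](=[CH2:1])[O-:3].CN(C)C(=O)[C:2]#[N:4]>>CC[N:6]1[CH2:1][N:4]=[C:2](C(=O)N(C)C)[O:3]1`: C1-N4 and O3-C2. Nothing drawn as a bond breaks outright. C1-N6 drops to a single bond, and N4-C2 drops to a double bond. On the left, N6 carries the plus charge and O3 the minus charge, C1 is the methylene end on N6, and the ethyl group sits on N6 as well. In the other partner, C2 holds the dimethylamide group and is triple-bonded to N4. On the right both charges are gone, and N6, C1, N4, C2 and O3 make up a ring of five atoms. The step drawn here, read from left to right, is a 1,3-dipolar cycloaddition of a nitrone to a nitrile.

So what is open? How high is the saddle point of this step, and what does "the barrier" mean when one saddle point carries several numbers? What happens to the number at each move from one kind of energy to the next, and how much does the standard state matter?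

Convention for these notes: unless something else is named, an energy here is an electronic energy at ωB97M-V/def2-TZVP on geometries from B3LYP-D3(BJ)/def2-SVP in the gas phase, and a barrier is counted from the separated molecules. On that footing the step has a 9.4 kcal/mol barrier in electronic energy above the separated molecules at ωB97M-V/def2-TZVP//B3LYP-D3(BJ)/def2-SVP in the gas phase.

Next kind of energy: the zero-point term. With it the step shows an 11.1 kcal/mol barrier in electronic energy with zero-point energy above the separated molecules at ωB97M-V/def2-TZVP//B3LYP-D3(BJ)/def2-SVP in the gas phase. Taken as a shift, going from electronic energy to electronic energy with zero-point energy at B3LYP-D3(BJ)/def2-SVP in the gas phase raises the barrier, counted from the separated molecules, by 1.7 kcal/mol.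

The enthalpy of activation is the heat content of the saddle point minus that of the separated molecules, with zero-point and thermal energy included. For this step the calculation has a 10.4 kcal/mol barrier in enthalpy above the separated molecules at ωB97M-V/def2-TZVP//B3LYP-D3(BJ)/def2-SVP in the gas phase.

Free energy comes next, and from here on the treatment and the reference state have to be written down every time. The plain harmonic treatment comes first, and it gives the step a 24.1 kcal/mol barrier in free energy (harmonic, 1 atm) above the separated molecules at ωB97M-V/def2-TZVP//B3LYP-D3(BJ)/def2-SVP in the gas phase. As a correction, going from electronic energy to free energy (harmonic, 1 atm) at B3LYP-D3(BJ)/def2-SVP in the gas phase raises the barrier, counted from the separated molecules, by 14.7 kcal/mol.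

The low modes are the next thing to change. Their treatment after Grimme gives the step a 24.8 kcal/mol barrier in free energy (low modes after Grimme, 1 atm) above the separated molecules at ωB97M-V/def2-TZVP//B3LYP-D3(BJ)/def2-SVP in the gas phase.

Then the standard state switches from a pressure to a concentration. Keeping the Grimme treatment, the step has a 22.9 kcal/mol barrier in free energy (low modes after Grimme, 1 M) above the separated molecules at ωB97M-V/def2-TZVP//B3LYP-D3(BJ)/def2-SVP in the gas phase. With the harmonic treatment, the same switch gives a 22.2 kcal/mol barrier in free energy (harmonic, 1 M) above the separated molecules at ωB97M-V/def2-TZVP//B3LYP-D3(BJ)/def2-SVP in the gas phase.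

Where does the step lead, once the ring is closed? The step shows a -17.2 kcal/mol reaction energy in electronic energy between the minima at the two ends of the path at ωB97M-V/def2-TZVP//B3LYP-D3(BJ)/def2-SVP in the gas phase. It also shows a -14.2 kcal/mol reaction energy in electronic energy between the minima at the two ends of the path at B3LYP-D3(BJ)/def2-SVP in the gas phase.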